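`FC(F)(F)[C:4](C(F)(F)F)=[O+:5][O-:1].C[OH:8]>>C[O:8][C:4](C(F)(F)F)(C(F)(F)F)[O:5][OH:1]`

`C1COC([C:4](C2OCCO2)=[O+:5][O-:1])O1.C[OH:8]>>C[O:8][C:4](C1OCCO1)(C1OCCO1)[O:5][OH:1]`

The pair shown is made of two reactions of a single class: from left to right as drawn, an addition of the O-H bond of a single water or alcohol molecule across a carbonyl oxide, computed in the gas phase each time.

Swap the group on C4 and the trifluoromethyl member becomes the 1,3-dioxolan-2-yl member: that is the single change between the two drawings, made at both of the groups that C4 carries. The left-hand side of each reaction holds two molecules. One is the carbonyl oxide, with C4 double-bonded to O5, the formal positive charge on O5 and the formal negative charge on the end oxygen O1. The other is methanol. The right-hand side holds one neutral molecule, in which C4 is a saturated carbon bearing a methoxy group and a hydroperoxide group. Both reactions make the same bond changes. C4-O8 forms and O1-H8 forms. O8-H8 breaks, and C4-O5 drops to a single bond.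

In the trifluoromethyl member, each group is a carbon bearing three fluorine atoms. In the 1,3-dioxolan-2-yl member, each group is a five-membered ring of three carbons and two oxygens, joined to C4 through the ring carbon that lies between the two ring oxygens. On both sides of each reaction, the groups sit directly on C4, an atom whose bonds change. The fluorine atoms and the ring oxygens lie one atom further off.

A difference of 1.0 kcal/mol or less is too close to call; above that, the lower reaction energy is the more negative or less positive one; the same structures, those optimised in the gas phase, are used in both media; right-hand side less left-hand side, taken between the separate, relaxed molecules of the two sides: that is either member's reaction energy; the reaction energies compared are electronic ones, from the single level B3LYP-D3(BJ)/def2-SVP.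

For the reaction energy in the gas phase the calculation returns -60.3 kcal/mol for the trifluoromethyl member and -56.3 kcal/mol for the 1,3-dioxolan-2-yl member; the difference comes to 4.0 kcal/mol, and the lower value belongs to the trifluoromethyl member.

Taken in a conductor-like polarizable continuum model of acetonitrile, the reaction energy is -57.8 kcal/mol in the trifluoromethyl member's case and -48.5 kcal/mol in the 1,3-dioxolan-2-yl member's; the difference comes to 9.3 kcal/mol, and the lower value belongs to the trifluoromethyl member.

Subtracting the trifluoromethyl member's reaction energy from the 1,3-dioxolan-2-yl member's gives the energy of a formal exchange: the 1,3-dioxolan-2-yl member's reaction forwards, the trifluoromethyl member's backwards.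

Putting the conductor-like model of acetonitrile in place of the gas phase shifts the trifluoromethyl member's reaction energy by +2.5 kcal/mol and the 1,3-dioxolan-2-yl member's by +7.8 kcal/mol; with its sign, the difference is +4.0 kcal/mol before and +9.3 kcal/mol after the change, 5.3 kcal/mol apart.

For this class the count runs over 132 pairs, which draw on 95 reactions: the median sizes are 6.8 kcal/mol for the shift of a reaction energy and 0.6 kcal/mol for the change of a difference; in eight pairs out of ten the change stays at 1.6 kcal/mol or less; 87 pairs can be ranked in the gas phase, and in the conductor-like model of acetonitrile the ranking is unchanged in 79, reversed in none and lost, as too close, in 8; that count includes this pair.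

For a pair of the class that was not counted, no correction is applied: the difference in the gas phase is taken over in the conductor-like model of acetonitrile, and eight times out of ten that misses by 1.6 kcal/mol or less; of the 87 ranked pairs the ranking survives in 79; for a single reaction energy the median shift is 6.8 kcal/mol, two times the difference's 0.6 kcal/mol or more; whether the continuum model is right in itself, these counts do not say.

This pair: a change of 5.3 kcal/mol in the difference, outside the 1.6 kcal/mol that covers eight pairs in ten; and the trifluoromethyl member keeps the lower reaction energy from the gas phase to the conductor-like model of acetonitrile.

How often such an estimate holds was counted on some computed cases of the class; for further cases it may hold less often.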